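`C[Si](C)(C)[N:6]=[N+:4]=[N-:8].N#C[C:2](C#N)=[CH2:9]`

Two cyano groups sit on C2 of `[CH2:9]=[C:2](C#N)C#N`, and C9, the other end of its double bond, carries two hydrogens. The azide `C[Si](C)(C)[N:6]=[N+:4]=[N-:8]` has a trimethylsilyl group on N6, and the azide `CCN=[N+]=[N-]` has an ethyl group on that same atom. In the reaction as drawn, `C[Si](C)(C)[N:6]=[N+:4]=[N-:8].N#C[C:2](C#N)=[CH2:9]>>C[Si](C)(C)[N:6]1[N:4]=[N:8][CH2:9][C:2]1(C#N)C#N`, two bonds form, N6-C2 and N8-C9, and a ring of five atoms closes. The ethyl member forms the same two bonds. The one change in the structure stands directly on an atom that takes a new bond.

What does that change do to the barrier? The forecaster reasoned that the electropositive silicon would push the occupied orbitals of the azide up in energy. That should shrink the gap to the empty orbital of the alkene and should make N8 a better nucleophile. The forecaster judged that the long nitrogen-silicon bond would keep the methyl groups away from the reacting atoms. The forecaster expected the trimethylsilyl azide to cross the lower barrier, and it guessed a figure for the gap.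

Here the level is ωB97M-V/def2-TZVP//B3LYP-D3(BJ)/def2-SVP in the gas phase, energies are told in electronic energy and a barrier is measured from the separated molecules, save where something else is named. The blind forecast that the trimethylsilyl member would have the lower barrier does not hold: the barrier in electronic energy above the separated molecules at ωB97M-V/def2-TZVP//B3LYP-D3(BJ)/def2-SVP in the gas phase for the ethyl member, 15.9 kcal/mol, is lower than that for the trimethylsilyl member, 17.3 kcal/mol. On the size of the gap, the blind forecast of 2.0 kcal/mol for the gap by which the trimethylsilyl member would lie below the other, both barriers taken in electronic energy above the separated molecules at ωB97M-V/def2-TZVP//B3LYP-D3(BJ)/def2-SVP in the gas phase, came out 3.4 kcal/mol too large. In the calculation, the barrier in electronic energy above the separated molecules at ωB97M-V/def2-TZVP//B3LYP-D3(BJ)/def2-SVP in the gas phase of the trimethylsilyl member lies 1.4 kcal/mol above that of the ethyl member.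

What do the two transition states look like? Bond orders are Wiberg bond orders in the IAO basis, at B3LYP-D3(BJ)/def2-SVP. The varied group stands on N6. The bond to ask about next is N6-C2, and beside it stands N8-C9. The ethyl member shows lengths of 2.26 Å for N6-C2 and 1.89 Å for N8-C9 at the transition state of the ethyl member. The trimethylsilyl member shows lengths of 2.23 Å for N6-C2 and 1.84 Å for N8-C9 at the transition state of the trimethylsilyl member. The two members are about the same in the N6-C2 distance, the mean share of their change in bond order that the two forming bonds have made and the synchronicity, all at the transition state.

How do the members compare at the terminal nitrogen? N8-C9 at the transition state of the trimethylsilyl member, 1.84 Å, is shorter than that bond at the transition state of the ethyl member, 1.89 Å. Within each member, the calculation sets the two forming bonds apart: N8-C9 is further along than N6-C2 at the transition state of the ethyl member, and N8-C9 is further along than N6-C2 at the transition state of the trimethylsilyl member.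

Where does the step end? Both members arrive at a five-membered ring with the two cyano groups on C2. The reaction energy in electronic energy between the separate, relaxed molecules of the two sides at ωB97M-V/def2-TZVP//B3LYP-D3(BJ)/def2-SVP in the gas phase for the trimethylsilyl member, -18.8 kcal/mol, is higher than that for the ethyl member, -24.1 kcal/mol.

One question remains: what do the two barriers look like at the level of the geometries? There, the barrier in electronic energy above the separated molecules at B3LYP-D3(BJ)/def2-SVP in the gas phase for the ethyl member, 9.8 kcal/mol, and that for the trimethylsilyl member, 10.4 kcal/mol, are about the same.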